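Put yourself in the forecaster's seat, with only the two drawn molecules in front of you. The forecaster thought at once of a cycloaddition in which both new sigma bonds would form in the same transition state. The forecaster reasoned that the ketone should make the alkene the electron-poor partner and that the carbon end of the dipole would be the nucleophilic one. It reasoned that this carbon would ordinarily reach for the open methylene end of the alkene. To the forecaster, the pairing asked about here was the less natural one, so the barrier should sit above that of an ordinary case. The forecaster argued that the cost of bringing two molecules together would come on top of that. On geometry, the forecaster pictured the bond to the substituted carbon as the longer of the two, and it expected the bond at the methylene end to be somewhat shorter. The forecaster reasoned that the reaction should be strongly exothermic, so the transition state would come early.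

Now let us name things properly. In what follows, partner A is `[CH2:9]=[N+:4]=[N-:8]`, which bears N4, N8 and C9, and partner B is `[CH2:1]=[C:3](C)C(C)=O`, which bears C1 and C3. Read the drawn structures with me. C9-C3 forms and N8-C1 forms, so a ring closes. C3 carries the acetyl group and a methyl group, while C1 is a methylene carbon. The drawn product is a ring of five atoms, with a nitrogen-nitrogen double bond in it. At the saddle point the reacting atoms form a ring of five atoms as well, and the carbonyl of the acetyl group is turned s-trans to the reacting C1-C3 double bond.

Where do the two new bonds stand at the saddle point? Take the carbon-carbon contact to begin with. The optimised structure has a C9-C3 distance of 2.26 Å at the transition state. On this length, the forecast of 2.40 Å for C9-C3 is 0.14 Å longer than the calculated value and counts as a hit. Then the nitrogen end: here you find an N8-C1 distance of 2.18 Å. The forecast of 2.30 Å for N8-C1 is 0.12 Å longer than the calculated value and counts as a hit. For scale, the finished ring shows a C9-C3 distance of 1.56 Å at the product end of the path and an N8-C1 distance of 1.48 Å.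

How far have the bonds come by another yardstick? A word on terms before that: by bond order is meant the Wiberg bond order in the IAO basis, by charge the IAO charge, at B3LYP-D3(BJ)/def2-SVP. In the calculation, C9-C3 has covered 34% of the way to its product bond order at the transition state, and N8-C1 has covered 36% of the way to its product bond order. As for the pair as a whole, the two forming bonds have made 35% of their change in bond order on average. The calculation also assigns a synchronicity of 0.97 at the transition state, and the path has a single stage. That brings you to the place of the saddle point on the path: the blind forecast that the transition state would be early holds: this is an early transition state.

Which way does charge move between the two molecules? According to the computed charges, partner A has given up 0.11 e of charge at the transition state. Among the frontier orbitals, the gap from the HOMO of partner A to the LUMO of partner B at B3LYP-D3(BJ)/def2-SVP, 4.5 eV, is smaller than the gap from the HOMO of partner B to the LUMO of partner A at B3LYP-D3(BJ)/def2-SVP, 5.5 eV.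

What does it cost to get there? You need a convention for the energies now: the level is ωB97M-V/def2-TZVP//B3LYP-D3(BJ)/def2-SVP in the gas phase and the energies are given in free energy (low modes after Grimme, 1 M), unless something else is named; a barrier is counted from the separated molecules. Look at the bending of the two molecules separately, and you see that the electronic distortion energy of partner A at B3LYP-D3(BJ)/def2-SVP in the gas phase, 20.7 kcal/mol, is larger than that of partner B, 7.8 kcal/mol. Against that cost stands an electronic interaction energy of -17.0 kcal/mol between the two distorted partners at the transition state at B3LYP-D3(BJ)/def2-SVP in the gas phase. For the whole reaction the calculation gives a reaction energy of -19.0 kcal/mol in free energy (low modes after Grimme, 1 M) between the separate, relaxed molecules of the two sides at ωB97M-V/def2-TZVP//B3LYP-D3(BJ)/def2-SVP in the gas phase. And the climb itself? It comes out as a 27.1 kcal/mol barrier in free energy (low modes after Grimme, 1 M) above the separated molecules at ωB97M-V/def2-TZVP//B3LYP-D3(BJ)/def2-SVP in the gas phase. Set beside that number, the blind forecast of 30.0 kcal/mol for the barrier in free energy (low modes after Grimme, 1 M) above the separated molecules at ωB97M-V/def2-TZVP//B3LYP-D3(BJ)/def2-SVP in the gas phase lies 2.9 kcal/mol over the calculated value.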